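A: Two bonds have to break in `COc1cccc([C@@H:2]2[CH:4]=[CH:6][CH2:9][S@:7](=O)[O:3]2)c1>>COc1cccc(/[CH:2]=[CH:4]\[CH:6]=[CH2:9])c1.O=[S:7]=[O:3]`: C9-S7 and C2-O3. Nothing new is joined: every pair of atoms bonded in the products is already bonded in the reactant.

B: Then what happens to the bonds that stay?

A: C4-C2 rises to a double bond and C9-C6 rises to a double bond, while C6-C4 drops to a single bond. O3-S7 rises to a double bond in the sulfur dioxide that leaves.

B: And the ring as drawn?

A: The reactant's ring holds six atoms: C2, C4, C6, C9, S7 and O3. The aryl ring with its methoxy group stays on C2 and ends up at one terminus of the diene.

A: The step drawn here, read from left to right, is a retro-hetero-Diels-Alder loss of sulfur dioxide from a sultine to a diene.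

B: Where does the geometry come from?

A: The saddle point and the minima on both sides were optimised at B3LYP-D3(BJ)/def2-SVP. Every other level is a single point on those geometries. At the saddle point the reacting atoms form a ring of six atoms, and the transition state is exo.

B: Then two questions are open. How high is the barrier at the level of the geometry, and what does each of the other levels give for this same saddle point?

A: For the energies, barriers are counted from the reactant at its lowest located minimum; unless something else is named they are given in electronic energy, in the gas phase, at B3LYP-D3(BJ)/def2-SVP. For this saddle point the calculation gives a barrier in electronic energy above the reactant at its lowest located minimum at B3LYP-D3(BJ)/def2-SVP in the gas phase that comes to 18.7 kcal/mol.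

B: And with the dispersion term left off?

A: That single point brings a barrier in electronic energy above the reactant at its lowest located minimum at B3LYP/def2-SVP//B3LYP-D3(BJ)/def2-SVP in the gas phase that comes to 21.7 kcal/mol.

B: The next level?

A: Next comes a barrier in electronic energy above the reactant at its lowest located minimum at M06-2X/6-31G(d)//B3LYP-D3(BJ)/def2-SVP in the gas phase that comes to 28.3 kcal/mol.

B: And the two remaining levels?

A: One of them has a barrier in electronic energy above the reactant at its lowest located minimum at ωB97M-V/def2-TZVP//B3LYP-D3(BJ)/def2-SVP in the gas phase that comes to 25.6 kcal/mol. The other brings a barrier in electronic energy above the reactant at its lowest located minimum at ωB97X-D/def2-TZVP//B3LYP-D3(BJ)/def2-SVP in the gas phase that comes to 24.6 kcal/mol.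

B: Now the reaction energies, taken in the same order. What does each level give for the separated diene and sulfur dioxide?

A: The level of the geometry has a reaction energy of 12.8 kcal/mol in electronic energy between the separate, relaxed molecules of the two sides at B3LYP-D3(BJ)/def2-SVP in the gas phase. The single point with the dispersion term left off brings a reaction energy of 5.4 kcal/mol in electronic energy between the separate, relaxed molecules of the two sides at B3LYP/def2-SVP//B3LYP-D3(BJ)/def2-SVP in the gas phase.

B: And the other three?

A: Next comes a reaction energy of 17.3 kcal/mol in electronic energy between the separate, relaxed molecules of the two sides at M06-2X/6-31G(d)//B3LYP-D3(BJ)/def2-SVP in the gas phase. Then the calculation has a reaction energy of 7.3 kcal/mol in electronic energy between the separate, relaxed molecules of the two sides at ωB97M-V/def2-TZVP//B3LYP-D3(BJ)/def2-SVP in the gas phase. The last entry is a reaction energy of 4.0 kcal/mol in electronic energy between the separate, relaxed molecules of the two sides at ωB97X-D/def2-TZVP//B3LYP-D3(BJ)/def2-SVP in the gas phase.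

B: Back to the barrier. How far does each level stand from the level of the geometry, and in which direction? Start with the dispersion term.

A: At B3LYP-D3(BJ)/def2-SVP, in electronic energy, the D3(BJ) dispersion term lowers the barrier, counted from the reactant at its lowest located minimum, by 3.0 kcal/mol.

B: And the next level in the row?

A: Set against B3LYP-D3(BJ)/def2-SVP, M06-2X/6-31G(d)//B3LYP-D3(BJ)/def2-SVP raises the barrier, counted from the reactant at its lowest located minimum, by 9.6 kcal/mol, both in electronic energy in the gas phase.

B: The remaining two?

A: Set against B3LYP-D3(BJ)/def2-SVP, ωB97M-V/def2-TZVP//B3LYP-D3(BJ)/def2-SVP raises the barrier, counted from the reactant at its lowest located minimum, by 6.9 kcal/mol, both in electronic energy in the gas phase. Set against B3LYP-D3(BJ)/def2-SVP, ωB97X-D/def2-TZVP//B3LYP-D3(BJ)/def2-SVP raises the barrier, counted from the reactant at its lowest located minimum, by 5.9 kcal/mol, both in electronic energy in the gas phase.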